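`C[Si](C)(C)[C:2]1=[CH:1][CH:8]=[CH:3][S:9][C:7]1(C)C>>C[Si](C)(C)[C:2](=[C:7](C)C)/[CH:1]=[CH:8]\[CH:3]=[S:9]`

`C[C:7]1(C)[CH:2]=[CH:1][CH:8]=[CH:3][S:9]1>>C[C:7](C)=[CH:2]/[CH:1]=[CH:8]\[CH:3]=[S:9]`

One class holds both reactions shown: taken from left to right as drawn, either one is a six-electron ring opening of a 2H-thiopyran, in which the bond from sulfur to the saturated ring carbon breaks, to an open-chain thiocarbonyl compound with a cis middle double bond.

Same in both reactions: the left-hand side is a six-membered ring of S9, C3, C8, C1, C2 and C7, with two methyl groups on C7, and the right-hand side is an open chain with S9 at one end, then C3, C8, C1 and C2, and C7 with its two methyl groups at the other. The trimethylsilyl member is the reaction drawn first, the hydrogen member the one drawn second. S9-C7 breaks, and no bond forms between atoms that are unbonded on the left. S9-C3 rises to a double bond, C7-C2 rises to a double bond and C1-C8 rises to a double bond. C2-C1 drops to a single bond and C8-C3 drops to a single bond. The changed group stands on C2: a trimethylsilyl group, bonded through silicon, in the trimethylsilyl member, a hydrogen atom in the hydrogen member. That puts it directly on an atom whose bonds change, on both sides. On the left-hand side C2 is the ring neighbour of C7, two bonds from S9; on the right-hand side C2 is double-bonded to C7, four bonds from S9.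

The four numbers rest on the structures optimised at B3LYP-D3(BJ)/def2-SVP, on which the harmonic frequencies are computed at the same level; one definition serves both members: right-hand side less left-hand side, taken between the reactant and the product, each at its lowest located minimum; lower means further towards the negative; at 1.0 kcal/mol or less apart, two reaction energies are too close to call; what is compared throughout is the reaction energy at B3LYP-D3(BJ)/def2-SVP in the gas phase; in the free energies the temperature is 298.15 K and each molecule is an ideal gas at 1 atm. In electronic energy the trimethylsilyl member shows a reaction energy of 16.6 kcal/mol, the hydrogen member one of 10.9 kcal/mol: the hydrogen member is lower in reaction energy by 5.7 kcal/mol. In free energy the reaction energy of the trimethylsilyl member is 12.9 kcal/mol and that of the hydrogen member 7.8 kcal/mol, so that the hydrogen member lies 5.1 kcal/mol lower. The difference, the hydrogen member's reaction energy less the trimethylsilyl member's, is itself a reaction energy: that of a formal exchange, the hydrogen member's reaction run forwards and the trimethylsilyl member's run backwards. Between electronic energy and free energy the shifts in reaction energy are -3.7 kcal/mol for the trimethylsilyl member, -3.1 kcal/mol for the hydrogen member; the difference reads -5.7 kcal/mol in electronic energy and -5.1 kcal/mol in free energy and so changes by 0.6 kcal/mol. For this class the count runs over 222 pairs, which draw on 205 reactions: by size, reaction energies shift by 2.8 kcal/mol in the median and differences change by 0.3 kcal/mol; eight in ten differences change by no more than 0.6 kcal/mol; of 181 pairs with a lower member in electronic energy, that member is still the lower in free energy in 171, the other one in none, and the call is too close in 10; this pair was itself counted. If the pair is a new one of this class, no correction is applied: the difference in electronic energy is taken over in free energy, and eight times out of ten that misses by 0.6 kcal/mol or less; the ranking is kept in 171 of 181 ranked pairs; the 0.3 kcal/mol of a difference compares with 2.8 kcal/mol for a reaction energy on its own: at least double; what is measured is the change of the kind of energy, not the error of the harmonic treatment. This pair: a change of 0.6 kcal/mol in the difference, within the 0.6 kcal/mol that covers eight pairs in ten; and the hydrogen member keeps the lower reaction energy from electronic energy to free energy.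

How often such an estimate holds was counted on some computed cases of the class; for further cases it may hold less often.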